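Bonds to make and break in `CCC[C:7](=[CH2:5])[CH2:3][Se@:2](C)=[O:6]>>CCC[C:7]([CH2:5][O:6][Se:2]C)=[CH2:3]`: C5-O6 forms, joining the oxygen to the methylene end of the alkene, and C3-Se2 breaks, taking the selenium off the carbon that held it. The reactant is a selenoxide, drawn with a defined configuration at Se2. Se2 carries O6, a methyl group and the methylene C3. C3 sits on C7, which bears a straight propyl chain and is double-bonded to the terminal methylene C5. C3 and C5 carry only hydrogens, and the propyl chain is the one group on the three-carbon unit C3, C7, C5. In the same step, C7-C3 rises to a double bond, C5-C7 drops to a single bond and Se2-O6 drops to a single bond. At the transition state, Se2, C3, C7, C5 and O6 form a ring of five atoms. In the product, O6 bridges C5 and Se2, and C3 is the methylene end of the alkene.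

As drawn, this reaction is a [2,3]-sigmatropic rearrangement of an allylic sulfoxide or selenoxide (the Mislow-Evans type); a card (a summary in numbers, counted over reactions of one class) of that class is counted over 33 such reactions that we have computed ourselves; without exception they start from allyl methyl selenoxide, or an allyl methyl selenoxide with a group on the middle carbon or an (E) group on the far end carbon of the allyl part. Energies are electronic energies at ωB97M-V/def2-TZVP//B3LYP-D3(BJ)/def2-SVP in the gas phase; a barrier counts from the minimum at the reactant end of the path. Half of the card's barriers lie under 16.5 kcal/mol, half over it; the middle eight tenths reach from 14.9 kcal/mol to 19.0 kcal/mol. Tried on its own members, each left out in turn, the median of the others misses the calculated barrier by 1.3 kcal/mol on the mean; 82% of these estimates lie within two kcal/mol. Made without this reaction, the estimate is 16.5 kcal/mol. This reaction's calculated barrier is 16.7 kcal/mol. Held against the range that eight in ten of the card's barriers fill, this barrier lies inside it. The estimate is 0.2 kcal/mol too low; this miss is smaller than the card's mean error, 1.3 kcal/mol. At the saddle point, in eight of ten of the card's reactions C5-O6 measures between 2.06 Å and 2.15 Å; the card's estimate is 2.12 Å, the calculated length 2.15 Å; in eight of ten of the card's reactions C3-Se2 measures between 2.42 Å and 2.60 Å; the card's estimate is 2.50 Å, the calculated length 2.52 Å.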